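Question: how does `OCC1COC1` lose molecular hydrogen from one ring carbon, where along the path does the transition state lie, and how high is the barrier?

Start from the structure with labels, `OCC1C[O:9][CH2:4]1`. C4 is a methylene carbon in a four-membered ring. It is bonded to the ring oxygen O9, to a ring carbon, and to the two hydrogens H4a and H4b. The ring carbon next to C4 bears a hydroxymethyl group, which keeps all its bonds in this step. The whole change is `OCC1C[O:9][CH2:4]1>>[H][H].OC[C@H]1C[O+:9]=[C-:4]1`. C4-H4b breaks, C4-H4a breaks, and H4b-H4a forms. The hydrogens leave as `[H][H]`, and the ring remains as `OC[C@@H]1[C-:4]=[O+:9]C1`, drawn with a negative formal charge on C4, a positive one on O9, and a double bond between them. The three reacting atoms C4, H4a and H4b make up a three-membered ring at the transition state.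

What would one expect from the structures alone? The forecaster reasoned that two carbon-hydrogen bonds are given up for one bond between the hydrogens and a carbon with only two neighbours. It thought that donation from the oxygen lone pair would pay back only part of that cost, so the barrier was expected to be large. The forecaster argued that the divalent character at C4 and the contact between the hydrogens would have to be developed before the crest, so the transition state should be late. The forecaster pictured an unsymmetrical three-centre arrangement, in which H4a would be pushed out toward H4b and C4-H4a would change before H4b-H4a. It expected a single transition state with no intermediate, so the path should run in one stage.

Now follow the path. Two conventions are needed for this. On energies, unless something else is named, an energy here is an electronic energy at B3LYP-D3(BJ)/def2-SVP in the gas phase, and a barrier is counted from the minimum at the reactant end of the path. On bonds, by bond order is meant the Wiberg bond order in the IAO basis.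

At the reactant end of the stretch, look at how the two hydrogens stand relative to C4 and to each other: at 1% of the stretch of the path in which the bonds change the electronic energy at B3LYP-D3(BJ)/def2-SVP in the gas phase is 55.3 kcal/mol above the minimum at the reactant end of the path, with H4b-H4a at 1.46 Å (bond order 0.01), C4-H4b at 1.46 Å (0.84), C4-H4a at 1.09 Å (0.92).

The next thing to locate is the crest, and the transition state lies at 38% of the stretch of the path in which the bonds change. On its position: the blind forecast that the transition state would be late does not hold: judged by how far the bond changes have come, the transition state is central.

How high is it? For the crest the calculation gives a barrier of 86.8 kcal/mol in electronic energy above the minimum at the reactant end of the path at B3LYP-D3(BJ)/def2-SVP in the gas phase. A single-point energy on the same geometry gives a barrier of 90.5 kcal/mol in electronic energy above the minimum at the reactant end of the path at ωB97M-V/def2-TZVP//B3LYP-D3(BJ)/def2-SVP in the gas phase. On the height: the blind forecast of 90.0 kcal/mol for the barrier in electronic energy above the minimum at the reactant end of the path at B3LYP-D3(BJ)/def2-SVP in the gas phase came out 3.2 kcal/mol too high.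

Do the three bonds change one after the other? The calculation places their midpoints as follows: C4-H4b is half changed at 40% of the stretch of the path in which the bonds change, C4-H4a is half changed at 45% of that stretch, and H4b-H4a is half changed at 46% of that stretch. At the crest itself, at the transition state, C4-H4a and H4b-H4a are about equally far along. On the sequence: the blind forecast that C4-H4a would change before H4b-H4a along the path stays open: the calculation does not settle it.

Beyond the crest, look at the distance between the two hydrogens and at what remains of their bonds to C4: at 73% of the stretch of the path in which the bonds change the electronic energy at B3LYP-D3(BJ)/def2-SVP in the gas phase is 80.0 kcal/mol above the minimum at the reactant end of the path, with H4b-H4a at 0.81 Å (bond order 0.81), C4-H4b at 2.33 Å (0.15), C4-H4a at 1.70 Å (0.18).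

On the shape of the path: the blind forecast that the path would run in one stage holds: the path has a single stage.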